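In the reaction `CC(=O)OCc1ccc([N:1]2[CH2:6][C:3]2(C#N)C#N)cc1>>CC(=O)OCc1ccc([N+:1](=[CH2:6])[C-:3](C#N)C#N)cc1`, two cyano groups sit on C3, a phenyl ring sits on N1, and C6 carries two hydrogens and no further substituent. The position para to N1 on that phenyl ring bears an acetoxymethyl group, whose ester group is joined to the ring through a methylene carbon and is drawn identically on both sides of the arrow. The reactant is an aziridine, a three-membered ring of one nitrogen and two carbons. The two ring carbons carry different substituents: one holds both cyano groups, the other holds none. Reading across the arrow, the ring is gone in the product, and the connectivity tells which bond has been given up. N1 is still attached to C3, to C6 and to the phenyl ring, whereas C3 and C6 share no bond in the product. C3-C6 breaks, and no new bond forms anywhere in the molecule. The product draws a double bond between N1 and C6, so N1-C6 gains double-bond character. The drawn product also has two formal charges that the reactant lacks: a positive one on N1, the nitrogen that holds the phenyl ring, and a negative one on C3, the carbon that holds both cyano groups. It is an azomethine ylide, with C6, N1 and C3 in an open chain of three atoms. One molecule goes in and one comes out, and the two are isomers, so the step is a ring opening with no partner involved. How high is the barrier to this ring opening?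

Each number in a solvent rests on single points at the gas-phase geometries, in electronic energy at B3LYP-D3(BJ)/def2-SVP, and is set against the gas phase; the barrier is counted from the minimum at the reactant end of the path; up to 0.5 kcal/mol counts as about the same. The calculation assigns this ring opening a barrier of 24.4 kcal/mol in the gas phase. The conductor-like model lowers the barrier by 1.9 kcal/mol in acetonitrile and lowers it by 0.9 kcal/mol in toluene. SMD lowers the barrier by 1.8 kcal/mol in acetonitrile and lowers it by 1.2 kcal/mol in toluene. The conductor-like model and SMD lie within 0.5 kcal/mol of each other in the barrier, for each solvent. By charge is meant the IAO charge. The labelled atoms are N1, the aziridine nitrogen bearing the phenyl ring, C3, the carbon bearing the two cyano groups, and C6, the methylene carbon; at them C3-C6 breaks and N1-C6 gains double-bond character. At the transition state the labelled atoms bear 0.15 e less charge, signs aside, than at the reactant end of the path. Of every 100 steps computed alike whose labelled atoms bear over 0.10 e less charge, signs aside, at the transition state, acetonitrile in the conductor-like model lowers the barrier in 31, leaves it about the same in 35 and raises it in 34: this step is one of the 31 with the lower barrier; in SMD acetonitrile lowers this step's barrier. B3LYP-D3(BJ)/def2-SVP puts this step's gas-phase barrier too low: on the same geometries ωB97M-V/def2-TZVP gives 32.5 kcal/mol.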